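`C[C:8](=[CH2:7])[N-:9][N+:1]#[C:5]c1ccccc1>>C[C:8]1=[N:9][N:1]=[C:5](c2ccccc2)[CH2:7]1`

`c1ccc([C:5]#[N+:1][N-:9][C:8](c2cccnc2)=[CH2:7])cc1>>c1ccc([C:5]2=[N:1][N:9]=[C:8](c3cccnc3)[CH2:7]2)cc1`

The two reactions shown share their class: either one, taken from left to right as drawn, is a 1,5-electrocyclisation of an N-vinyl nitrile imine.

The methyl member and the 3-pyridyl member share one reacting chain of five atoms, C7, C8, N9, N1 and C5, with a phenyl ring on C5. On the left-hand side of each reaction stands an open-chain molecule. Its end carbon, the methylene C7, is double-bonded to C8. C8 is bonded to N9, which carries a negative charge. N9 is bonded to N1, which carries a positive charge, and N1 is triple-bonded to C5.

On the right-hand side stands a neutral five-membered ring made of those same five atoms. The ring closes through C5-C7, a new bond that the left-hand side does not have. C8-C7 drops to a single bond. N9-C8 rises to a double bond. C5-N1 is triple on the left and double on the right. Both formal charges are gone on the right, and C7 is a ring methylene between C5 and C8.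

The one group that changes from member to member is the group on C8: a methyl group in the methyl member, a 3-pyridyl ring in the 3-pyridyl member. On both sides it is bonded directly to C8, an atom whose bonds change. On the left it sits on the chain next to C7 and N9, and on the right on the ring, again next to C7 and N9.

A reaction energy is, for both members, the difference between the reactant and the product, each at its lowest located minimum, left-hand side subtracted from right-hand side; reaction energies are ranked with their signs, the more negative being the lower, and not ranked at 1.0 kcal/mol or less apart; the four reaction energies are electronic energies, computed at B3LYP-D3(BJ)/def2-SVP; the same structures, those optimised in the gas phase, are used in both media.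

The methyl member has a reaction energy of -40.3 kcal/mol in the gas phase, the 3-pyridyl member one of -41.9 kcal/mol; the 3-pyridyl member's reaction energy is the lower of the two, by 1.6 kcal/mol.

For the reaction energy in a conductor-like polarizable continuum model of toluene the calculation returns -42.6 kcal/mol for the methyl member and -43.6 kcal/mol for the 3-pyridyl member; with a difference of 1.0 kcal/mol no lower member is named.

Subtracting the methyl member's reaction energy from the 3-pyridyl member's gives the energy of a formal exchange: the 3-pyridyl member's reaction forwards, the methyl member's backwards.

The shifts from the gas phase to the conductor-like model of toluene are -2.3 kcal/mol (the methyl member) and -1.7 kcal/mol (the 3-pyridyl member); with its sign, the difference is -1.6 kcal/mol before and -1.0 kcal/mol after the change, 0.6 kcal/mol apart.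

For this class the count runs over 86 pairs, which draw on 59 reactions: a reaction energy shifts by 1.7 kcal/mol in the median, a difference by 0.3 kcal/mol (sizes only); eight in ten differences change by 0.5 kcal/mol at most; a lower member is named in the gas phase in 54 pairs; in the conductor-like model of toluene that member stays lower in 49, gives way in none, and the call is too close in 5; this pair is part of that count.

Given a further pair from this class, no correction is applied: the difference in the gas phase is taken over in the conductor-like model of toluene, and eight times out of ten that misses by 0.5 kcal/mol or less; the lower member stays the lower in 49 of 54 pairs that can be ranked; for a single reaction energy the median shift is 1.7 kcal/mol, two times the difference's 0.3 kcal/mol or more; what is measured is the change of medium, not the error of the continuum model.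

In this pair the difference changes by 0.6 kcal/mol, outside the rule's 0.5 kcal/mol; the 3-pyridyl member lies lower in the gas phase, while in the conductor-like model of toluene no lower member can be named.

How often such an estimate holds was counted on some computed cases of the class; for further cases it may hold less often.

The gas-phase reaction energies are better taken from ωB97M-V/def2-TZVP, which on the same geometries gives -51.4 kcal/mol for the methyl member and -52.4 kcal/mol for the 3-pyridyl member.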